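`Fc1cccc([C@@H:1]2[CH:8]=[CH:7][S:9]2)c1`

Let us start with the bonds you have to make and break, and all of them lie among four atoms: C1, C8, C7 and S9. Here is the step as drawn: `Fc1cccc([C@@H:1]2[CH:8]=[CH:7][S:9]2)c1>>Fc1cccc(/[CH:1]=[CH:8]/[CH:7]=[S:9])c1`. Read the left side with me. You have a four-membered ring with one sulfur atom in it, and a benzene ring bearing one fluorine atom hangs on that small ring. Walk round the small ring and you meet C1, then C8, then C7, then S9, and S9 is joined back to C1. C1 carries the benzene ring and one hydrogen. C8 and C7 share the ring's double bond, and S9 has two single bonds, one to C7 and one to C1.

Now the right side. The small ring is gone and you see an open chain: the benzene ring on C1, a double bond between C1 and C8, a single bond between C8 and C7, and a double bond between C7 and S9. Compare the two sides bond by bond. S9-C1 breaks. C7-C8 drops to a single bond. C8-C1 rises to a double bond, and S9-C7 rises to a double bond. The benzene ring and its fluorine atom are drawn alike on both sides.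

The step drawn here, read from left to right, is a four-electron ring opening of a 2H-thiete. The path runs in one stage.

Now you need the conventions behind the numbers. Energies are given in electronic energy at B3LYP-D3(BJ)/def2-SVP in the gas phase and a barrier is counted from the minimum at the reactant end of the path, unless something else is named. Charges are IAO charges and bond orders are Wiberg bond orders in the IAO basis.

Keep your eye on S9-C1 as you walk along the path. Once 27% of the stretch of the path in which the bonds change lies behind, the electronic energy at B3LYP-D3(BJ)/def2-SVP in the gas phase has come to 10.7 kcal/mol above the minimum at the reactant end of the path; S9-C1 measures 2.22 Å (bond order 0.80).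

Where does the transition state lie? The transition state lies at 58% of the stretch of the path in which the bonds change. And how high is that saddle point? The climb comes out as a 15.1 kcal/mol barrier at B3LYP-D3(BJ)/def2-SVP in the gas phase, in electronic energy, above the minimum at the reactant end of the path. Beside it stands a 22.8 kcal/mol barrier at ωB97M-V/def2-TZVP//B3LYP-D3(BJ)/def2-SVP in the gas phase, in electronic energy, above the minimum at the reactant end of the path.

How far has the bond change come at that point? Judged by how far the bond change has come at the transition state, 50% (under 40% early, over 60% late), the transition state is central; the per cent of the stretch says where it lies on the way, which is another measure. Where does S9-C1 stand in its own change? S9-C1 is half changed at 58% of the stretch of the path in which the bonds change.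

Turn back to C1 and S9. Once 96% of the stretch of the path in which the bonds change lies behind, the electronic energy at B3LYP-D3(BJ)/def2-SVP in the gas phase has come to 8.0 kcal/mol above the minimum at the reactant end of the path; S9-C1 measures 2.76 Å (bond order 0.18). The point at 96% of that stretch is not the path's end: its energy stands 20.7 kcal/mol above the minimum at the product end of the path. For the step the calculation gives a reaction energy of -12.7 kcal/mol at B3LYP-D3(BJ)/def2-SVP in the gas phase, in electronic energy, between the minima at the two ends of the path. This step's reaction energy is better taken from ωB97M-V/def2-TZVP, which on the same geometries gives -4.6 kcal/mol.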